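What did the forecaster have to go on? Only drawings: the reactant `[H]/N=[C:5](C)\[CH:4]=[C:7](\N)[O:2]C`, the two products `[H]/N=[C:5](/C)[O:2]C` and `N[C:7]#[CH:4]`, and the list of bonds that change. No length, no bond order and no energy of the saddle point was on view.

What do the drawings say by themselves? In the reactant the methoxy oxygen O2 is bonded to C7, C7 is doubly bonded to C4, and C4 is singly bonded to the imine carbon C5. In the products O2 is bonded to C5, and C4 and C7 belong to a separate molecule, where a triple bond is drawn between them. So C5-O2 forms, while C5-C4 breaks and C7-O2 breaks. The four reacting atoms C5, C4, C7 and O2 make up a ring of four atoms at the transition state.

How high did the forecaster think the barrier would be? The forecaster reasoned that a four-membered arrangement of this kind is electronically unfavourable, so that the barrier should be high. The forecaster argued that the reactant is stabilised by conjugation between the amino group, the methoxy group and the imine, and that this stabilisation would be given up. It thought that two polar effects would help somewhat. The amino group on C7 was expected to support cationic character there as C7-O2 breaks, and C5 was expected to be electrophilic toward the lone pair on O2. The forecaster concluded that the barrier should lie below those of nonpolar four-centre steps.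

What geometry did it picture? The forecaster pictured an oxetene-like arrangement in which C5 would be close to tetrahedral. C5-O2 was expected to be substantially formed. C5-C4 was expected to be stretched well beyond a single bond.

Where did it place the transition state? The forecaster reasoned that making a triple bond and two fragments should cost energy, so that the transition state should look like the products. It expected C7-O2 to be largely broken and committed to a late transition state.

The saddle point and the energies are the RGD1 data set's: electronic energies at B3LYP-D3/TZVP in the gas phase, each side as the set optimised it, each molecule on its own. The set assigned the saddle point to this reaction with a trained classifier and reports no path followed from it at a DFT level. Bond orders (Wiberg, IAO basis) and IAO charges are ours, at B3LYP-D3(BJ)/def2-SVP on the set's geometries.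

What does the forming bond look like at the saddle point? The optimised structure has C5-O2 at 1.69 Å at the transition state, with a bond order of 0.58 for C5-O2. On this length, the forecast of 1.60 Å for C5-O2 was 0.09 Å too short, which counts as a hit.

What of the carbon-carbon bond that has to break? The same geometry shows C5-C4 at 1.58 Å, together with a bond order of 0.80 for C5-C4. The forecast of 1.95 Å for C5-C4 was 0.37 Å too long.

And the other breaking bond, from C7 to the oxygen? Here the calculation finds C7-O2 at 2.23 Å, and the bond order of C7-O2 at the transition state, 0.16, is smaller than that of C5-C4, 0.80. Its neighbour in the ring has a bond order of 1.97 for C7-C4 at the transition state.

How high is the climb? The energies begin with a reaction energy that comes to 36.7 kcal/mol. For the way back there is a reverse barrier of 46.6 kcal/mol above the separate products. In the forward direction the computed result is a barrier above the reactant that comes to 83.3 kcal/mol. Concerning that height, the blind forecast of 75.0 kcal/mol for the barrier was 8.3 kcal/mol too low.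

How far has each bond come at the saddle point? By bond order, C7-O2 stands at 84% of its change in bond order at the transition state, and C5-O2 stands at 55% of its change in bond order. For the third bond, C5-C4 stands at 20% of its change in bond order. The spread among the three is expressed by a synchronicity of 0.69 at the transition state. On average the three forming and breaking bonds stand at 53% of their change in bond order at the transition state. As to the place of the saddle point between the two sides, the blind forecast that the transition state would be late does not hold: the transition state is central.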